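I start from the drawings. The first azide is `N#Cc1ccc([N:2]=[N+:9]=[N-:3])cc1`, and the alkene is `COC[CH:8]=[CH2:1]`. The azide has N2, N9 and N3 in a row. N2 bears the 4-cyanophenyl group. C8 of the alkene bears the methoxymethyl arm, and C1 is the methylene end. The bonds N2-C8 and N3-C1 form, and the product is `COC[C@H]1CN=NN1c1ccc(C#N)cc1`. In the second reaction, `CC(C)(C)[N:2]=[N+:9]=[N-:3].COC[CH:8]=[CH2:1]>>COC[C@H:8]1[N:2](C(C)(C)C)[N:9]=[N:3][CH2:1]1`, N2 bears a tert-butyl group. Nothing else is changed. The varied group stands directly on an atom that receives a new bond.

What would I say from the structures alone? The forecaster reasoned that the alkene offers no strong drive of its own, so the azide would have to supply it. It reasoned that the cyano-bearing ring pulls electron density out of the azide, and that this should bring the empty orbital of the azide nearer to the filled orbital of the alkene. The flat ring was expected to ask for little room next to the methoxymethyl arm. The forecaster thought the tert-butyl group would release electrons and weaken that orbital interaction. It also expected this group to get in the way of the arm on C8. The forecaster expected the 4-cyanophenyl member to have the lower barrier, by a moderate margin.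

Now I need energies, and what follows is electronic energy at ωB97M-V/def2-TZVP on geometries from B3LYP-D3(BJ)/def2-SVP in the gas phase wherever nothing else is named, with each barrier counted from the separated molecules. On the order of the two barriers, the blind forecast that the 4-cyanophenyl member would have the lower barrier holds: the barrier in electronic energy above the separated molecules at ωB97M-V/def2-TZVP//B3LYP-D3(BJ)/def2-SVP in the gas phase for the tert-butyl member, 19.5 kcal/mol, is higher than that for the 4-cyanophenyl member, 16.2 kcal/mol. As to the size of the difference, the blind forecast of 4.0 kcal/mol for the gap by which the 4-cyanophenyl member would lie below the other, both barriers taken in electronic energy above the separated molecules at ωB97M-V/def2-TZVP//B3LYP-D3(BJ)/def2-SVP in the gas phase, came out 0.7 kcal/mol too large, which counts as a hit. From one member to the other, the barrier in electronic energy above the separated molecules at ωB97M-V/def2-TZVP//B3LYP-D3(BJ)/def2-SVP in the gas phase of the 4-cyanophenyl member lies 3.3 kcal/mol below that of the tert-butyl member.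

I turn to the saddle points. The reacting atoms form a ring of five atoms in each. The group stands on N2. I ask about N2-C8 and find that N2-C8 at the transition state of the tert-butyl member, 2.17 Å, is shorter than that bond at the transition state of the 4-cyanophenyl member, 2.22 Å. Inside the 4-cyanophenyl member, N3-C1 at the transition state of the 4-cyanophenyl member, 2.07 Å, is shorter than N2-C8, 2.22 Å. Inside the tert-butyl member, N2-C8 at the transition state of the tert-butyl member, 2.17 Å, is longer than N3-C1, 2.08 Å. For the next statements, bond orders are Wiberg bond orders in the IAO basis, at B3LYP-D3(BJ)/def2-SVP. Across the pair, the two members are about the same in the N3-C1 distance, the mean share of their change in bond order that the two forming bonds have made and the synchronicity, all at the transition state. On the position along the path, the transition state is early in both members. I finish with where the step ends: the reaction energy in electronic energy between the separate, relaxed molecules of the two sides at ωB97M-V/def2-TZVP//B3LYP-D3(BJ)/def2-SVP in the gas phase for the tert-butyl member, -29.5 kcal/mol, is higher than that for the 4-cyanophenyl member, -33.4 kcal/mol. At the level of the geometries, the barrier in electronic energy above the separated molecules at B3LYP-D3(BJ)/def2-SVP in the gas phase for the tert-butyl member, 12.3 kcal/mol, is higher than that for the 4-cyanophenyl member, 9.7 kcal/mol.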